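In `CC(=O)[N-:2][N+:1](C)=[CH2:4].COC[CH:5]=[CH2:7]>>COC[C@@H:5]1[CH2:4][N:1](C)[N:2](C(C)=O)[CH2:7]1`, an acetyl group sits on N2, a methyl group sits on N1, and a methoxymethyl group sits on C5.

As drawn, from left to right, this step is a 1,3-dipolar cycloaddition of an azomethine imine to an alkene.

Take the left partner. It is an open chain running from the acetyl group through N2 and N1 to C4: N2 bears the formal negative charge, N1 bears the formal positive charge, and N1 is double-bonded to C4, a methylene end with two hydrogens. The right partner is a terminal alkene. C5 is its inner carbon, with one hydrogen and the methoxymethyl group, and C7 is its methylene end.

Two bonds form in this step: C4-C5 joins the methylene end of the left partner to the inner alkene carbon, and N2-C7 joins the acetyl-bearing nitrogen to the alkene's methylene end. C4-N1 drops to a single bond, and C5-C7 drops to a single bond. New in the product is a saturated five-membered ring of C4, C5, C7, N2 and N1, in which both nitrogens are neutral and C5 is a stereocentre. The transition state has the endo shape, with methoxymethyl as the reference group.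

In this class two molecules meet at the saddle point; its barriers here are measured from the separated molecules, at B3LYP-D3(BJ)/def2-SVP, on that level's own geometries and harmonic frequencies, each gas ideal at 1 atm, 298.15 K. Three terms lead from the electronic barrier to the free energy of activation: zero-point energy, thermal enthalpy, and minus the temperature times the entropy, each as a change. This step has an electronic barrier of 5.2 kcal/mol; in free energy it stands at 19.8 kcal/mol: a correction of +14.6 kcal/mol. Two molecules become one unit at the saddle point, so free motion turns into vibration: the entropy term alone comes to +13.5 kcal/mol. 101 of this class's steps give a median correction of +14.6 kcal/mol; their middle four fifths span +13.8 kcal/mol to +15.4 kcal/mol; the step told here lies inside that range. With only the electronic barrier of a further step in hand: add 14.6 kcal/mol, keep 0.8 kcal/mol as margin; at least four of five counted steps lay inside. On this step the rule predicts 19.8 kcal/mol, the calculation finds 19.8 kcal/mol, 0.0 kcal/mol away, inside the margin.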